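`CS[C:1](=[S:2])[O:7][C:8](C)(C)[CH3:6]`

C8 bears three methyl groups, one of them C6 with its hydrogen H6, and is joined to O7. C1, bonded to O7, also bears a methylthio group and the doubly bonded S2. The reaction as drawn is `CS[C:1](=[S:2])[O:7][C:8](C)(C)[CH3:6]>>CS[C:1]([SH:2])=[O:7].C[C:8](C)=[CH2:6]`.

The step drawn here, read from left to right, is a Chugaev elimination.

What stands on each side? On the left is one molecule, `CS[C:1](=[S:2])[O:7][C:8](C)(C)[CH3:6]`, a dithiocarbonate ester. On the right are two molecules: `CS[C:1](=[O:7])[SH:2]`, in which C1 carries O7 as a carbonyl oxygen and S2 as a thiol sulfur bearing the former H6, and `[CH2:6]=[C:8](C)C`, the alkene isobutene, with C6 as its methylene end.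

Which bonds are new, and which are gone? The S2-H6 bond forms, while the C6-H6 bond and the C8-O7 bond break. C6-C8 rises to a double bond, C1-O7 rises to a double bond, and C1-S2 drops to a single bond.

The geometries come from B3LYP-D3(BJ)/def2-SVP and stay the same at both levels; reaction energies are differences between the separate, relaxed molecules of the two sides; all energies are electronic energies in the gas phase.

At B3LYP-D3(BJ)/def2-SVP this step's reaction energy is 15.0 kcal/mol; at B3LYP-D3(BJ)/def2-TZVP it is 9.4 kcal/mol, a shift of -5.6 kcal/mol.

In this class, with 148 steps counted, the same change of level shifts the reaction energy by -5.9 kcal/mol in the median, by -7.3 kcal/mol to -5.0 kcal/mol in eight of ten; this step is among those counted and lies inside that span.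

With a further step of this class in hand, the estimate of the reaction energy at B3LYP-D3(BJ)/def2-TZVP is the value at B3LYP-D3(BJ)/def2-SVP less 5.9 kcal/mol, with a margin of 1.4 kcal/mol (how far that span reaches from its median); it is the shift's spread that the margin measures: how near either level comes to the true value is another matter.

Worked on this step, 15.0 kcal/mol less 5.9 kcal/mol makes 9.1 kcal/mol, against 9.4 kcal/mol at B3LYP-D3(BJ)/def2-TZVP, 0.3 kcal/mol away, inside the margin.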